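What has to happen to the bonds in `[CH:7]#[N+:2][S-:3].c1ccc([C:9](c2ncco2)=[O:6])cc1>>c1ccc([C@@:9]2(c3ncco3)[S:3][N:2]=[CH:7][O:6]2)cc1`, and how far does its barrier depend on the kind of calculation?

Two bonds have to be made, C7-O6 and S3-C9, while C7-N2 drops to a double bond and O6-C9 drops to a single bond. The step drawn here, read from left to right, is a 1,3-dipolar cycloaddition of a nitrile sulfide to a carbonyl group.

Take the left-hand molecule, `[CH:7]#[N+:2][S-:3]`, to begin with. It is a chain of three heavy atoms, C7, N2 and S3, with a triple bond between C7 and N2 and a single bond from N2 to S3. C7 stands at one end of the chain and carries one hydrogen. N2 bears a formal positive charge and S3, at the other end, a formal negative charge; S3 has no further substituent.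

The partner, `[O:6]=[C:9](c1ccccc1)c1ncco1`, is a ketone. Its carbonyl carbon C9 is double-bonded to O6 and carries two rings, a phenyl ring and an oxazole ring. The oxazole is a five-membered ring with one nitrogen and one oxygen, and it is attached to C9 through the ring carbon that lies between those two atoms.

Each end of the chain meets one atom of the carbonyl group: C7 joins O6, and S3 joins C9. The product, `[CH:7]1=[N:2][S:3][C@@:9](c2ccccc2)(c2ncco2)[O:6]1`, has a new five-membered ring that holds S3, N2, C7, O6 and C9, and its atoms carry no formal charges. C7 still has its hydrogen and now bears O6 beside its double bond to N2. C9 now bears O6, S3, the phenyl ring and the oxazole ring, and it is drawn as a stereocentre of one configuration.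

Barriers from the separated molecules, in electronic energy, in the gas phase, on geometries optimised at B3LYP-D3(BJ)/def2-SVP. From B3LYP/def2-SVP to B3LYP-D3(BJ)/def2-SVP this step's barrier goes from 9.8 kcal/mol to 2.1 kcal/mol: by -7.7 kcal/mol. In its class, 35 steps computed alike, the same change comes to -7.5 kcal/mol in the median and to between -9.1 kcal/mol and -5.8 kcal/mol in eight of ten: this step lies inside that span. A next step of this class computed alike: its barrier at B3LYP/def2-SVP plus the class's median, give or take 1.7 kcal/mol, is what to expect at B3LYP-D3(BJ)/def2-SVP: it held in eight of ten or more of these steps. For this step the sum is 2.3 kcal/mol and the barrier at B3LYP-D3(BJ)/def2-SVP 2.1 kcal/mol: 0.2 kcal/mol apart, within the allowance; taken as it is, the barrier at B3LYP/def2-SVP misses that at B3LYP-D3(BJ)/def2-SVP by 7.7 kcal/mol; this step is itself among the 35 steps counted.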